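`COc1cccc([C:10](=[O:4])[CH:8]=[C:7]=[O:5])c1.C[C:2]#[CH:9]>>COc1cccc(-[c:10]2[o:4][cH:9][c:2](C)[c:7](=[O:5])[cH:8]2)c1`

`c1cc([C:10]([CH:8]=[C:7]=[O:5])=[O:4])ccn1.C[C:2]#[CH:9]>>C[c:2]1[c:7](=[O:5])[cH:8][c:10](-c2ccncc2)[o:4][cH:9]1`

Read from left to right, both reactions drawn here are of one class: each is a [4+2] cycloaddition of an alpha-oxoketene with an alkyne to a 4H-pyran-4-one.

One group is changed and nothing else: the substituent on C10. In the 3-methoxyphenyl member it is a benzene ring with a methoxy group meta to the carbon bonded to C10. In the 4-pyridyl member it is a pyridine ring, bonded to C10 through the carbon opposite the ring nitrogen. The rest of the reactant is the same in both: C10 is a ketone carbon, double-bonded to O4 and joined to C8, a CH carbon double-bonded to C7, which is double-bonded to O5. The partner in both is propyne, with its triple bond between C2, which bears the methyl group, and the terminal carbon C9.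

The bond changes are the same in both reactions. Two new bonds form, O4-C9 and C7-C2, and no bond breaks outright. O4-C10 drops to a single bond, C8-C7 drops to a single bond, and C10-C8 rises to a double bond. The triple bond C9-C2 ends as a double bond.

The changed group stands on C10, which forms neither new bond but is bonded directly to O4, an atom that does form one. Each product is a six-membered ring of O4, C9, C2, C7, C8 and C10, with the methyl group on C2, a ketone at C7 and the changed group on C10.

Either member's barrier starts from the separated molecules; which barrier is the lower is said only for gaps over 1.0 kcal/mol; no structure is optimised anew in the solvent model: the geometries are the gas-phase ones; every barrier below is an electronic energy at B3LYP-D3(BJ)/def2-SVP. In the gas phase, the 3-methoxyphenyl member has a barrier of 17.5 kcal/mol and the 4-pyridyl member one of 16.0 kcal/mol, a gap of 1.5 kcal/mol with the 4-pyridyl member as the lower. In a conductor-like polarizable continuum model of toluene the calculation gives 19.1 kcal/mol for the 3-methoxyphenyl member and 17.7 kcal/mol for the 4-pyridyl member, a gap of 1.4 kcal/mol with the 4-pyridyl member as the lower. Between the gas phase and the conductor-like model of toluene the two barriers move by +1.6 kcal/mol (the 3-methoxyphenyl member) and +1.7 kcal/mol (the 4-pyridyl member); with its sign, as the 4-pyridyl member's barrier less the 3-methoxyphenyl member's, the gap reads -1.5 kcal/mol and then -1.4 kcal/mol: a move of 0.1 kcal/mol. Over 299 counted pairs, made of 216 reactions of this class, the median size of a barrier's move is 1.4 kcal/mol, that of a gap's move 0.2 kcal/mol; 0.4 kcal/mol or less is the move of eight gaps in ten; of the 196 pairs whose gap is called in the gas phase, the order in the conductor-like model of toluene is the same in 181, the reverse in none and too close to call in 15; this pair is among those counted. Should a further pair of this class come up, the gap in the gas phase carries over to the conductor-like model of toluene as it is, within 0.4 kcal/mol in eight cases of ten; a barrier by itself moves by 1.4 kcal/mol in the median, at least twice as far as a gap (0.2 kcal/mol); these numbers are on the change of medium alone, not on how true the continuum model is. Here the gap moves by 0.1 kcal/mol, which is within the allowance of 0.4 kcal/mol; the 4-pyridyl member has the lower barrier in the gas phase and in the conductor-like model of toluene alike: the order holds.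

How often such an estimate holds was counted on some computed cases of the class; for further cases it may hold less often.

Outside that comparison, on the same geometries, the more reliable ωB97M-V/def2-TZVP gives gas-phase barriers of 25.8 kcal/mol for the 3-methoxyphenyl member and 24.2 kcal/mol for the 4-pyridyl member.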